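The bonds to be made and broken stand in the drawn reaction, `C[C:3]#[CH:5].CO[B:9](OC)[Cl:2]>>CO[B:9](OC)/[CH:5]=[C:3](/C)[Cl:2]`: C5-B9 forms, C3-Cl2 forms and B9-Cl2 breaks. As drawn, from left to right, this step is a haloboration of an alkyne, boron and the halogen adding to one side over four centres. Partner A is `[CH:5]#[C:3]C`, which bears C3 and C5, and partner B is `CO[B:9]([Cl:2])OC`, which bears Cl2 and B9.

Reading the two sides, C5 carries a hydrogen and C3 carries a methyl group, while B9 carries two methoxy groups besides the chlorine Cl2. On the right, boron sits on C5 and chlorine on C3, and C5-C3 is drawn as a double bond where the left side draws a triple one. Two questions stay open from the drawing alone. Which partner sends charge to which, and does the boron end or the chlorine end of partner B reach its alkyne carbon sooner?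

Take the charge. Each partner has a filled frontier orbital and an empty one, so could either feed the other? Of the two pairings, the gap from the HOMO of partner B to the LUMO of partner A at B3LYP-D3(BJ)/def2-SVP, 9.3 eV, is larger than the gap from the HOMO of partner A to the LUMO of partner B at B3LYP-D3(BJ)/def2-SVP, 8.3 eV. The charges are IAO charges and the bond orders are of Wiberg's kind, in the IAO basis, at B3LYP-D3(BJ)/def2-SVP. Which way has charge actually moved at the saddle point? Partner A has given up 0.32 e of charge at the transition state, and partner B has taken up 0.32 e of charge at the transition state.

Now the geometry of that point. The optimised structure has lengths of 1.73 Å for C5-B9 and 2.55 Å for C3-Cl2 and 2.08 Å for B9-Cl2 at the transition state. For scale, the ends of the path offer B9-Cl2 at 1.81 Å at the reactant end of the path, then C5-B9 at 1.57 Å at the product end of the path and C3-Cl2 at 1.78 Å.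

Which of the two new bonds has come further, and how far has the old one gone? C5-B9 stands at 62% of its change in bond order at the transition state, and C3-Cl2 stands at 19% of its change in bond order. For the bond that breaks, B9-Cl2 stands at 42% of its change in bond order. Along the path C3-Cl2 lags behind C5-B9.

Where between reactant and product does this point lie? The three forming and breaking bonds have made 41% of their change in bond order on average at the transition state, and the saddle point is central. Does anything stop on the way there? The path runs in one stage, and the saddle point has a single imaginary frequency of 387i cm-1. What moves in that mode? Of the stretching of the three forming and breaking bonds in the imaginary mode, C3-Cl2 makes up 43%.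

Only now comes the height of the step. Unless the sentence names something else, read every energy as electronic energy at ωB97M-V/def2-TZVP on geometries from B3LYP-D3(BJ)/def2-SVP in the gas phase and every barrier as measured from the separated molecules. How high is the climb, and how does it look across functionals and basis sets? On the geometries optimised at B3LYP-D3(BJ)/def2-SVP, the saddle point's and those of the minima on both sides, the barrier in electronic energy above the separated molecules in the gas phase comes to 24.0 kcal/mol at B3LYP-D3(BJ)/def2-SVP, 28.0 kcal/mol at B3LYP-D3(BJ)/def2-TZVP, 21.8 kcal/mol at PBE0-D3(BJ)/def2-SVP, 25.3 kcal/mol at PBE0-D3(BJ)/def2-TZVP and 28.7 kcal/mol at ωB97M-V/def2-TZVP. Does a surrounding medium shift it? At B3LYP-D3(BJ)/def2-SVP, in electronic energy, the SMD (solvation model based on density) continuum model of acetonitrile in place of the gas phase lowers the barrier, counted from the separated molecules, by 2.4 kcal/mol.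

What does it cost to bend each partner into shape, and how much comes back once the two interact? The 14.3 kcal/mol of electronic energy to distort partner A, the 40.4 kcal/mol of electronic energy to distort partner B and the electronic interaction energy of -30.7 kcal/mol between them add up to the barrier of 24.0 kcal/mol in electronic energy above the separated molecules at B3LYP-D3(BJ)/def2-SVP in the gas phase.

Where does the step end, once the new bonds stand and the molecules have relaxed? It closes with a -15.0 kcal/mol reaction energy at ωB97M-V/def2-TZVP//B3LYP-D3(BJ)/def2-SVP in the gas phase, in electronic energy, between the separate, relaxed molecules of the two sides.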